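`CC[N:8]=[N+:3]=[N-:1].COC(=O)OC[C:9]#[CH:7]>>CC[n:8]1[n:3][n:1][c:9](COC(=O)OC)[cH:7]1`

`CC[N:8]=[N+:3]=[N-:1].FC(F)(F)OC[C:9]#[CH:7]>>CC[n:8]1[n:3][n:1][c:9](COC(F)(F)F)[cH:7]1`

Each of the two reactions drawn here, read from left to right, is a 1,3-dipolar cycloaddition of an azide to an alkyne.

In the methoxycarbonyloxy member and in the trifluoromethoxy member the azide is the same molecule, ethyl azide: a chain of three nitrogens with the ethyl group on N8, N3 in the middle with a formal positive charge, and N1 at the free end with a formal negative charge. The alkyne is built alike around its triple bond in both: C7 is the terminal carbon and carries a hydrogen, and C9 is the internal carbon and carries a methylene carbon. Two bonds form, the same two in both members: N8-C7 and N1-C9. No bond breaks; C7-C9 and N3-N1 stay in the new ring. The group that changes is bonded to the methylene carbon, so one carbon separates it from C9, an atom that gains a bond. In the methoxycarbonyloxy member its oxygen is bonded to a carbonyl carbon that bears a methoxy group; in the trifluoromethoxy member its oxygen is bonded to a carbon with three fluorines. Each product is a triazole, a five-membered ring of N8, N3, N1, C9 and C7, with the ethyl group on N8, a hydrogen on C7, and the methylene carbon and its group on C9.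

At 1.0 kcal/mol or less a gap counts as too close to call; both kinds of energy are computed on one set of geometries, optimised at B3LYP-D3(BJ)/def2-SVP, with the harmonic frequencies from there; the barriers are given at B3LYP-D3(BJ)/def2-SVP, in the gas phase, all of them; the zero of both barriers is the separated molecules; the free energies are for 298.15 K, each molecule taken as an ideal gas at 1 atm; from two separated molecules a barrier in free energy also counts the free motion that is lost when the two move as one at the saddle point, which the electronic energy leaves out. In electronic energy, the methoxycarbonyloxy member has a barrier of 11.6 kcal/mol and the trifluoromethoxy member one of 11.1 kcal/mol, a gap of 0.5 kcal/mol: too close to call. In free energy one finds a barrier of 24.3 kcal/mol for the methoxycarbonyloxy member and of 22.9 kcal/mol for the trifluoromethoxy member: the two lie 1.4 kcal/mol apart, and the trifluoromethoxy member has the lower barrier. The methoxycarbonyloxy member's barrier moves by +12.7 kcal/mol from electronic energy to free energy, the trifluoromethoxy member's by +11.8 kcal/mol; the gap, the trifluoromethoxy member's barrier less the methoxycarbonyloxy member's, goes from -0.5 kcal/mol to -1.4 kcal/mol: a move of 0.9 kcal/mol. Among 420 counted pairs that 327 reactions of the class form, the median size of a barrier's move is 12.5 kcal/mol, that of a gap's move 0.5 kcal/mol; 1.0 kcal/mol or less is the move of eight gaps in ten; the order that is called in electronic energy, in 226 pairs, stands in free energy in 165, is turned round in 3 and is too close to call in 58; this pair is among those counted. Where a further pair of the class comes in, the gap in electronic energy carries over to free energy as it is, within 1.0 kcal/mol in eight cases of ten; a barrier by itself moves by 12.5 kcal/mol in the median, at least twice as far as a gap (0.5 kcal/mol); what is counted is what the change of the kind of energy does to a pair's gap, not the error of the harmonic treatment. With 0.9 kcal/mol, the move of this pair's gap lies within the allowance of 1.0 kcal/mol; the order of the two is too close to call in electronic energy and called in free energy, with the trifluoromethoxy member the lower.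

How often such an estimate holds was counted on some computed cases of the class; for further cases it may hold less often.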